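Which bonds are lost and which are new on the product side of the step `N#C[C:8]1=[C:4](C#N)[C@@H:1]2[CH2:9][CH2:11][C@H:7]1[CH:3]=[C:2]2c1ccccc1Cl>>N#C[c:8]1[c:4](C#N)[cH:1][c:2](-c2ccccc2Cl)[cH:3][cH:7]1.[CH2:9]=[CH2:11]`? In the reactant `N#C[C:4]1=[C:8](C#N)[C@@H:7]2[CH:3]=[C:2](c3ccccc3Cl)[C@H:1]1[CH2:9][CH2:11]2`, the reacting carbons C1 and C7 are the two bridgeheads, each carrying one hydrogen and bonded to a methylene carbon, C9 on C1 and C11 on C7. The other neighbours of C1 are C4 and C2, and those of C7 are C8 and C3; C4 and C8 each bear a cyano group, C2 bears a chlorophenyl group with its chlorine ortho to the ring link, and C3 carries one hydrogen.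

The step drawn here, read from left to right, is a retro-Diels-Alder loss of an alkene from a bicyclooctadiene to an arene.

Three two-carbon bridges join C1 to C7: the saturated C9-C11, and C4-C8 and C3-C2, each drawn as a double bond. C1, C4, C8, C7, C3 and C2 make up a six-membered ring. Two bonds break, C1-C9 and C7-C11, and the product side holds no bond between atoms that were unbonded in the reactant. C9 and C11 form ethene, `[CH2:9]=[CH2:11]`, in which C9-C11 rises to a double bond. The other product, `N#C[c:8]1[cH:7][cH:3][c:2](-c2ccccc2Cl)[cH:1][c:4]1C#N`, is a benzene ring made of the six ring carbons, with the cyano groups on the neighbouring atoms C4 and C8 and the chlorophenyl group on C2, para to C8 and meta to C4. In this ring C1-C4, C1-C2, C8-C7 and C7-C3, drawn single in the reactant, gain double-bond character, while C4-C8 and C3-C2 lose part of theirs.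

The comparison is of electronic energies in the gas phase; both levels are run on one set of geometries, from B3LYP-D3(BJ)/def2-SVP; each reaction energy is taken between the separate, relaxed molecules of the two sides. At B3LYP-D3(BJ)/def2-SVP this step's reaction energy is 6.1 kcal/mol; at B3LYP-D3(BJ)/def2-TZVP it is -0.5 kcal/mol: a shift of -6.6 kcal/mol; so the reaction energy changes sign with the level. In this class, with 149 steps counted, the median shift is -6.1 kcal/mol, with eight of ten between -6.6 kcal/mol and -5.8 kcal/mol; this step is among those counted and lies at the lower end of that span. Given a further step of the class, the class's rule gives that step's reaction energy at B3LYP-D3(BJ)/def2-TZVP as the one at B3LYP-D3(BJ)/def2-SVP less 6.1 kcal/mol, allowing 0.5 kcal/mol, that span's farthest reach from its median; the margin is on the shift between the two levels alone, not on how accurate either level is. Applied to this step, the rule turns 6.1 kcal/mol into 0.0 kcal/mol (less 6.1 kcal/mol), where B3LYP-D3(BJ)/def2-TZVP gives -0.5 kcal/mol, 0.5 kcal/mol away, inside the margin. B3LYP-D3(BJ)/def2-TZVP puts this step's reaction energy too low: on the same geometries ωB97M-V/def2-TZVP gives +8.4 kcal/mol. In electronic energy the step is therefore uphill, not downhill.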